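`[H]/[N:6]=[C:8](N)\[CH:7]=[C:5](\[NH2:1])[N:4](C)N`

Let us take stock of the bonds, you and I. N4-N6 forms and N4-C5 breaks: that is the whole traffic in drawn bonds for `[H]/[N:6]=[C:8](N)\[CH:7]=[C:5](\[NH2:1])[N:4](C)N>>C[N:4](N)[NH:6]/[C:8](N)=[CH:7]\[C-:5]=[NH2+:1]`. Look at the reactant, `[H]/[N:6]=[C:8](N)\[CH:7]=[C:5](\[NH2:1])[N:4](C)N`. N4 carries a methyl group and an amino group and is attached to C5; C5 also carries the amino nitrogen N1 and is doubly bonded to C7; C7 is linked to C8, and C8 is doubly bonded to the imine nitrogen N6. Where does N4 end up? On N6, as you can read from the product `C[N:4](N)[NH:6]/[C:8](N)=[CH:7]\[C-:5]=[NH2+:1]`. In the same step C8-N6 drops to a single bond, C8-C7 rises to a double bond, C5-C7 drops to a single bond and C5-N1 rises to a double bond. What remains at C5? A formal negative charge, with the formal positive charge on N1 next to it.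

Now the questions. How high is the barrier for moving N4 from C5 to N6? How does that number differ among the four levels we have? What is the energy of the product relative to the reactant?

Before any energy, you need the convention: the level is B3LYP-D3(BJ)/def2-SVP in the gas phase and the energies are given in electronic energy, unless something else is named; a barrier is counted from the minimum at the reactant end of the path. The other levels are single points on the structures optimised there.

For the climb to the saddle point, the barrier in electronic energy above the minimum at the reactant end of the path in the gas phase, always with the saddle point and the minima on both sides as optimised at B3LYP-D3(BJ)/def2-SVP, comes to 82.6 kcal/mol at B3LYP-D3(BJ)/def2-SVP, 83.8 kcal/mol at B3LYP/def2-SVP, 84.0 kcal/mol at M06-2X/def2-TZVP and 83.2 kcal/mol at ωB97M-V/def2-TZVP.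

Next, the two ends of the path. The geometry's own level yields a 48.2 kcal/mol reaction energy in electronic energy between the minima at the two ends of the path at B3LYP-D3(BJ)/def2-SVP in the gas phase. With the dispersion term left off, you get a 46.8 kcal/mol reaction energy in electronic energy between the minima at the two ends of the path at B3LYP/def2-SVP//B3LYP-D3(BJ)/def2-SVP in the gas phase. The third level in our order returns a 51.6 kcal/mol reaction energy in electronic energy between the minima at the two ends of the path at M06-2X/def2-TZVP//B3LYP-D3(BJ)/def2-SVP in the gas phase. The fourth comes out with a 50.0 kcal/mol reaction energy in electronic energy between the minima at the two ends of the path at ωB97M-V/def2-TZVP//B3LYP-D3(BJ)/def2-SVP in the gas phase.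

Finally the shifts of the barrier against the geometry's own level, in the same order. To begin, in electronic energy in the gas phase, the change from B3LYP-D3(BJ)/def2-SVP to B3LYP/def2-SVP//B3LYP-D3(BJ)/def2-SVP raises the barrier, counted from the minimum at the reactant end of the path, by 1.2 kcal/mol. Next, in electronic energy in the gas phase, the change from B3LYP-D3(BJ)/def2-SVP to M06-2X/def2-TZVP//B3LYP-D3(BJ)/def2-SVP raises the barrier, counted from the minimum at the reactant end of the path, by 1.4 kcal/mol. And to close, in electronic energy in the gas phase, the change from B3LYP-D3(BJ)/def2-SVP to ωB97M-V/def2-TZVP//B3LYP-D3(BJ)/def2-SVP moves the barrier, counted from the minimum at the reactant end of the path, by 0.6 kcal/mol, which counts as about the same.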